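For the step `[CH:4]#[N+:9][NH-:8].C[C:5]#[C:2]c1ccccc1>>C[c:5]1[nH:8][n:9][cH:4][c:2]1-c1ccccc1`, which bonds change between which atoms, how high is the barrier, and what does it say for a next step of its class?

In the nitrile imine, C4 carries one hydrogen and no other group, and a triple bond joins it to N9. N9 bears a positive formal charge and no hydrogen. N8, bonded to N9 at the end of the open chain, bears a negative formal charge and one hydrogen. In the alkyne, a triple bond joins C5 and C2; a methyl group sits on C5 and a phenyl group on C2. The phenyl ring has six carbon atoms as drawn and holds none of the labelled atoms. The step drawn here, read from left to right, is a 1,3-dipolar cycloaddition of a nitrile imine to an alkyne.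

Two bonds form, both between the two molecules. C4-C2 joins the carbon end of the chain to the phenyl-bearing alkyne carbon, and N8-C5 joins the nitrogen end of the chain to the methyl-bearing alkyne carbon. C4-N9 drops to a double bond, and C2-C5 drops to a double bond. N9-N8 is drawn as a single bond on both sides. No hydrogen moves from one atom to another: the hydrogen on C4 and the one on N8 stay where they are drawn. The product is a neutral molecule with a new ring of five atoms, two nitrogens and three carbons, in which C2 bears the phenyl group, C5 bears the methyl group and N9 bears no hydrogen.

Counted from the separated molecules: electronic energies, gas phase, geometries from B3LYP-D3(BJ)/def2-SVP throughout. The barrier of this step: 8.6 kcal/mol at B3LYP-D3(BJ)/def2-SVP; 11.2 kcal/mol at ωB97M-V/def2-TZVP; the move, +2.6 kcal/mol. Over 103 steps of the class, computed alike, that change has a median of +3.5 kcal/mol; its middle eight tenths run from +2.6 kcal/mol to +4.8 kcal/mol: this step lies at the lower edge of that span. What to allow for on a next step of this class computed alike: 1.3 kcal/mol around the barrier at B3LYP-D3(BJ)/def2-SVP with the class's median added, as in eight of ten or more of these steps. On this step itself 8.6 kcal/mol with the median added gives 12.1 kcal/mol, 0.9 kcal/mol from the 11.2 kcal/mol at ωB97M-V/def2-TZVP: within that allowance.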